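`CC/[CH:6]=[N+:8](/C)[CH2-:5].C/[CH:2]=[CH:1]\OC(F)(F)F`

One group differs between the two structures, and nothing else does: C6 carries an ethyl group in `CC/[CH:6]=[N+:8](/C)[CH2-:5]` and an acetyl group in `C/[N+:8]([CH2-:5])=[CH:6]/[C:9](C)=O`. Both meet the same alkene, `C/[CH:2]=[CH:1]\OC(F)(F)F`. The ethyl member runs as `CC/[CH:6]=[N+:8](/C)[CH2-:5].C/[CH:2]=[CH:1]\OC(F)(F)F>>CC[C@H:6]1[N:8](C)[CH2:5][C@@H:2](C)[C@H:1]1OC(F)(F)F`, and the acetyl member differs from it at C6 alone. Two new bonds are drawn, C6-C1 and C5-C2, and a ring of five atoms closes. The changed group therefore stands on an atom that gains a bond, and the reacting atoms begin right beside it.

A careful reader asks what has to be known before anything is said. Does the change at C6 touch the barrier at all? If it does, does the effect stay at C6-C1, or does it reach C5-C2 at the other end of the new ring?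

The barrier comes in here. What follows is electronic energy at ωB97M-V/def2-TZVP on geometries from B3LYP-D3(BJ)/def2-SVP in the gas phase, with each barrier counted from the separated molecules, wherever nothing else is named. For this pair, from the acetyl member to the ethyl member the barrier in electronic energy above the separated molecules at ωB97M-V/def2-TZVP//B3LYP-D3(BJ)/def2-SVP in the gas phase goes down by 5.0 kcal/mol, from 7.4 kcal/mol to 2.4 kcal/mol.

A barrier is a single number for the whole step. What has to be known next is the state of each bond at the saddle point, and that takes distances and charges. The charges are IAO charges and the bond orders are of Wiberg's kind, in the IAO basis, at B3LYP-D3(BJ)/def2-SVP. As for the place on the path, the transition state is early in both members.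

The group stands on C6. The bond to ask about is then C6-C1: has its length moved with the change? The two members are about the same in the C6-C1 distance and the charge on C2, all at the transition state.

That leaves C5-C2, at the other end of the new ring. Has the change reached it? C5-C2 at the transition state of the ethyl member, 2.44 Å, is longer than that bond at the transition state of the acetyl member, 2.16 Å.

How do the two new bonds stand against each other inside one saddle point? C6-C1 at the transition state of the acetyl member, 2.54 Å, is longer than C5-C2, 2.16 Å. The other member has its own pair of lengths: C5-C2 at the transition state of the ethyl member, 2.44 Å, is shorter than C6-C1, 2.52 Å. How far has each bond come there? At the transition state of the ethyl member, C5-C2 and C6-C1 are about equally far along.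

Distances alone leave the charges open. What sits on C6, the atom with the group? The charge on C6 at the transition state of the acetyl member, -0.20 e, is more negative than that at the transition state of the ethyl member, -0.12 e. At C5, the other end of the same starting molecule, the charge on C5 at the transition state of the ethyl member, -0.31 e, is more negative than that at the transition state of the acetyl member, -0.20 e. On C1, the alkene carbon bonded to C6 in the product, the charge on C1 at the transition state of the ethyl member, -0.04 e, is more negative than that at the transition state of the acetyl member, 0.00 e.

Where does the step end? The reaction energy in electronic energy between the separate, relaxed molecules of the two sides at ωB97M-V/def2-TZVP//B3LYP-D3(BJ)/def2-SVP in the gas phase for the acetyl member, -56.0 kcal/mol, is higher than that for the ethyl member, -71.4 kcal/mol.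

How far does the gap between the barriers hang on the method? The barrier in electronic energy above the separated molecules at B3LYP-D3(BJ)/def2-SVP in the gas phase for the acetyl member, 2.5 kcal/mol, is higher than that for the ethyl member, -1.4 kcal/mol.

Does the C5-C2 distance at the transition state go along with the barrier here?

In this pair the lower barrier in electronic energy above the separated molecules at ωB97M-V/def2-TZVP//B3LYP-D3(BJ)/def2-SVP in the gas phase goes with the longer C5-C2 distance at the transition state.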